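Let us start with what stands on the board. The ring `CO[c:8]1[cH:4][cH:2]o[cH:5]1` carries a methoxy group on C8, and C8 is bonded to C4 and to C5. Its partner is an aldehyde, `C[CH:9]=[O:3]` in one member and `[O:3]=[CH:9]C(F)(F)F` in the other. Two bonds form, C2-C9 and C5-O3. The one change is the group on C9: methyl or trifluoromethyl. That group sits directly on an atom that gains a bond, and the methoxy group sits next to C5, the other ring atom that gains one.

The forecaster reasoned that the reaction would be governed by donation from the furan ring into the carbonyl. It reasoned that a methyl group on C9 would push electron density into the carbonyl and raise its empty orbital. It thought that the three fluorines would withdraw strongly, lower that orbital and make C9 much more electrophilic. The forecaster expected the trifluoromethyl member to have the clearly lower barrier. It guessed a gap of the kind that a switch from a donating to a strongly withdrawing substituent would bring.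

The level is ωB97M-V/def2-TZVP//B3LYP-D3(BJ)/def2-SVP in the gas phase and the energies are given in electronic energy, unless something else is named; a barrier is counted from the separated molecules. Each member's transition state is the exo one; the endo paths are not compared here. Now the two barriers. The blind forecast that the trifluoromethyl member would have the lower barrier holds: the barrier in electronic energy above the separated molecules at ωB97M-V/def2-TZVP//B3LYP-D3(BJ)/def2-SVP in the gas phase for the methyl member, 26.3 kcal/mol, is higher than that for the trifluoromethyl member, 15.6 kcal/mol. The barrier in electronic energy above the separated molecules at ωB97M-V/def2-TZVP//B3LYP-D3(BJ)/def2-SVP in the gas phase of the trifluoromethyl member lies 10.7 kcal/mol below that of the methyl member. On the size of that gap, the blind forecast of 6.0 kcal/mol for the gap by which the trifluoromethyl member would lie below the other, both barriers taken in electronic energy above the separated molecules at ωB97M-V/def2-TZVP//B3LYP-D3(BJ)/def2-SVP in the gas phase, came out 4.7 kcal/mol too small.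

We turn to the transition states themselves. By bond order is meant the Wiberg bond order in the IAO basis, by charge the IAO charge, at B3LYP-D3(BJ)/def2-SVP. We take the bond on the carbon with the group, C2-C9, and then C5-O3. At the transition state of the trifluoromethyl member, C2-C9 is further along than C5-O3. Setting the members side by side, the two members are about the same in the share of its change in bond order that C2-C9 has made, the share of its change in bond order that C5-O3 has made, the charge on C2, the charge on C5 and the charge on O3, all at the transition state. On C9, the atom that carries the group, the charge on C9 at the transition state of the methyl member, 0.13 e, is more positive than that at the transition state of the trifluoromethyl member, 0.08 e. As for the place of the saddle point on the path, the transition state is central in both members.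

The step ends at `CO[C:8]1=[CH:4][C@H:2]2O[C@@H:5]1[O:3][C@@H:9]2C` and `CO[C:8]1=[CH:4][C@H:2]2O[C@@H:5]1[O:3][C@@H:9]2C(F)(F)F`, where C4-C8 is drawn as a double bond, and C9-O3, C2-C4 and C5-C8 have dropped to single bonds. Comparing the two sides of the reaction, the reaction energy in electronic energy between the separate, relaxed molecules of the two sides at ωB97M-V/def2-TZVP//B3LYP-D3(BJ)/def2-SVP in the gas phase for the methyl member, -3.6 kcal/mol, is higher than that for the trifluoromethyl member, -12.0 kcal/mol. We finish with the barriers from the geometry calculation: the barrier in electronic energy above the separated molecules at B3LYP-D3(BJ)/def2-SVP in the gas phase for the trifluoromethyl member, 13.1 kcal/mol, is lower than that for the methyl member, 24.2 kcal/mol.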